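Start with what the drawing alone can vouch for: `C/[N+:8]([CH2-:6])=[CH:5]/[C:1](C)=O.C/[CH:7]=[CH:9]\OC(F)(F)F>>C[N:8]1[CH2:6][C@@H:7](C)[C@@H:9](OC(F)(F)F)[C@H:5]1[C:1](C)=O`. C5 bears an acetyl group and is double-bonded to N8, which carries a methyl group and the formal positive charge. C6 is a methylene end on the same nitrogen and carries the formal negative charge. In the other partner, C7 bears a methyl group, and C9 bears an oxygen with a trifluoromethyl group on it. As drawn, from left to right, this step is a 1,3-dipolar cycloaddition of an azomethine ylide to an alkene. C5-C9 and C6-C7 form, and C9-C7 and C5-N8 each drop to a single bond. The product is drawn with a five-membered ring that contains the nitrogen.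

What could be inferred from these structures alone? The forecaster reasoned that the acetyl group would stabilise the negative charge of the dipole and lower its reactivity. It reasoned that the trifluoromethyl group would remove much of the donor character of the alkene. The forecaster expected a barrier raised by this weak activation and by the cis placement of the methyl and trifluoromethoxy groups. The forecaster argued that two new single bonds would more than repay the lost stabilisation of the ylide. It expected a strongly exothermic step, but it thought that the adjacent ring substituents would keep the energy release from being extreme.

How high is the barrier, and on what terms? Those terms need fixing first: unless something else is named, an energy here is an electronic energy at ωB97M-V/def2-TZVP on geometries from B3LYP-D3(BJ)/def2-SVP in the gas phase and a barrier is counted from the separated molecules. The calculation arrives at a barrier that comes to 7.4 kcal/mol in electronic energy above the separated molecules at ωB97M-V/def2-TZVP//B3LYP-D3(BJ)/def2-SVP in the gas phase. The blind forecast of 14.0 kcal/mol for the barrier in electronic energy above the separated molecules at ωB97M-V/def2-TZVP//B3LYP-D3(BJ)/def2-SVP in the gas phase came out 6.6 kcal/mol too high.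

Is a bare electronic energy the whole answer? Zero-point energy brings a barrier that comes to 8.7 kcal/mol in electronic energy with zero-point energy above the separated molecules at ωB97M-V/def2-TZVP//B3LYP-D3(BJ)/def2-SVP in the gas phase. The enthalpy version is a barrier that comes to 8.1 kcal/mol in enthalpy above the separated molecules at ωB97M-V/def2-TZVP//B3LYP-D3(BJ)/def2-SVP in the gas phase. What of free energy? The harmonic treatment yields a barrier that comes to 22.6 kcal/mol in free energy (harmonic, 1 atm) above the separated molecules at ωB97M-V/def2-TZVP//B3LYP-D3(BJ)/def2-SVP in the gas phase. The treatment of low modes after Grimme gives each vibration an entropy between that of a harmonic oscillator and that of a free rotor, closer to the rotor the softer the vibration, and it leaves zero-point energy and enthalpy harmonic. With that treatment the figure is a barrier that comes to 23.2 kcal/mol in free energy (low modes after Grimme, 1 atm) above the separated molecules at ωB97M-V/def2-TZVP//B3LYP-D3(BJ)/def2-SVP in the gas phase. The standard state remains to be asked about. The harmonic figure for it is a barrier that comes to 20.7 kcal/mol in free energy (harmonic, 1 M) above the separated molecules at ωB97M-V/def2-TZVP//B3LYP-D3(BJ)/def2-SVP in the gas phase. The low-mode figure is a barrier that comes to 21.3 kcal/mol in free energy (low modes after Grimme, 1 M) above the separated molecules at ωB97M-V/def2-TZVP//B3LYP-D3(BJ)/def2-SVP in the gas phase.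

Where should the count begin? The two partners also form a complex, and that minimum offers a second zero. Counted from there, the calculation has a barrier that comes to 14.1 kcal/mol in electronic energy above the complex of the two partners at ωB97M-V/def2-TZVP//B3LYP-D3(BJ)/def2-SVP in the gas phase. The low-mode free energy from that zero is a barrier that comes to 16.0 kcal/mol in free energy (low modes after Grimme, 1 M) above the complex of the two partners at ωB97M-V/def2-TZVP//B3LYP-D3(BJ)/def2-SVP in the gas phase. How far apart do the two zeros lie? Counted from the complex of the two partners the barrier in electronic energy at B3LYP-D3(BJ)/def2-SVP in the gas phase is 9.6 kcal/mol higher than counted from the separated molecules. Keep basis-set superposition in mind: with a double-zeta basis, partners that sit close use each other's basis functions, so the complex and the saddle point both come out a few kcal/mol too low relative to the separated molecules.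

Where does the step lead? The path has a reaction energy that comes to -44.5 kcal/mol in electronic energy between the minima at the two ends of the path at ωB97M-V/def2-TZVP//B3LYP-D3(BJ)/def2-SVP in the gas phase. Its two ends also show a reaction energy that comes to -36.3 kcal/mol in electronic energy between the minima at the two ends of the path at B3LYP-D3(BJ)/def2-SVP in the gas phase. The two sides have a reaction energy that comes to -56.0 kcal/mol in electronic energy between the separate, relaxed molecules of the two sides at ωB97M-V/def2-TZVP//B3LYP-D3(BJ)/def2-SVP in the gas phase. The blind forecast of -38.0 kcal/mol for the reaction energy in electronic energy between the separate, relaxed molecules of the two sides at ωB97M-V/def2-TZVP//B3LYP-D3(BJ)/def2-SVP in the gas phase came out 18.0 kcal/mol too high.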